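Which bonds change in `C[c:6]1[n:5][n:1][n:7](-c2ccc(C(=O)C(F)(F)F)cc2)[n:4]1>>C[C:6]#[N+:4][N-:7]c1ccc(C(=O)C(F)(F)F)cc1.[N:5]#[N:1]`, and what does its barrier tell me about a next step of the same class?

The bonds that have to break are C6-N5 and N7-N1, and no bond between separate atoms is drawn as forming. As drawn, from left to right, this step is a loss of dinitrogen from a 2,5-disubstituted tetrazole to a nitrile imine.

Let us begin with the reactant, a single molecule built on a five-membered ring of one carbon and four nitrogens. Going round that ring from the carbon, you meet C6, N5, N1, N7 and N4, and then you are back at C6. C6 carries a methyl group. N7 carries a benzene ring, and that benzene ring bears a trifluoroacetyl group at the position opposite N7. N5, N1 and N4 carry no substituent.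

Now cut C6-N5 and N7-N1 on the drawing. The five-membered ring falls into two pieces. One piece holds N5 and N1, which leave as dinitrogen, a neutral molecule with N1-N5 drawn as a triple bond. The other piece holds C6, N4 and N7, an open chain with the methyl group at the C6 end and the aryl group at the N7 end. In this chain C6-N4 is drawn as a triple bond, N4 bears a formal positive charge and N7 bears a formal negative charge, and the chain carries no net charge. The benzene ring and the trifluoroacetyl group are drawn unchanged on both sides of the reaction.

Counted from the reactant at its lowest located minimum: electronic energies, gas phase, geometries from B3LYP-D3(BJ)/def2-SVP throughout. This step's barrier reads 36.1 kcal/mol at B3LYP/def2-SVP and 36.2 kcal/mol at B3LYP-D3(BJ)/def2-SVP, a move by +0.1 kcal/mol. Its class, 171 steps computed alike, has a median of -0.1 kcal/mol for that change, with eight of ten from -0.6 kcal/mol to +0.2 kcal/mol: this step lies inside that span. A small median move, -0.1 kcal/mol: what counts on a next step of this class computed alike is the allowance, 0.5 kcal/mol around the barrier at B3LYP/def2-SVP with the median added: it held in eight of ten or more of these steps. For this step the sum is 36.0 kcal/mol and the barrier at B3LYP-D3(BJ)/def2-SVP 36.2 kcal/mol: 0.2 kcal/mol apart, within the allowance; taken as it is, the barrier at B3LYP/def2-SVP misses that at B3LYP-D3(BJ)/def2-SVP by 0.1 kcal/mol; this step is itself among the 171 steps counted.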